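`CN(C)C(=O)[C:3]1=[CH:5][C@@H:9](C)[O:4]1>>CN(C)C(=O)[C:3](/[CH:5]=[CH:9]/C)=[O:4]`

`C[C@H:9]1[CH:5]=[C:3](c2ccncc2)[O:4]1>>C/[CH:9]=[CH:5]/[C:3](c1ccncc1)=[O:4]`

One class holds both reactions shown: taken from left to right as drawn, either one is a four-electron ring opening of a 2H-oxete.

Both reactions are built on the same four labelled atoms, C3, C5, C9 and O4, with a methyl group on C9 and one group on C3. On the left-hand side of each stands a four-membered ring of those atoms, joined in the order C3, C5, C9, O4 and back to C3, with a double bond between C3 and C5. On the right-hand side stands an open chain: a ketone with its carbonyl at C3 and O4, and a carbon-carbon double bond between C5 and C9. O4-C9 breaks, and the ring is gone with it. O4-C3 rises to a double bond, C5-C9 rises to a double bond, and C3-C5 drops to a single bond.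

The one change from member to member is the group on C3. In the dimethylcarbamoyl member it is a dimethylcarbamoyl group, tied to C3 through its own carbonyl carbon. In the 4-pyridyl member it is a 4-pyridyl group, a six-membered ring with one nitrogen, tied to C3 through the ring carbon opposite that nitrogen. On both sides of each reaction the group stands directly on C3, an atom whose bonds change, with O4 and C5 as the other neighbours of C3.

Structures are not part of the comparison: reactants and products are those of B3LYP-D3(BJ)/def2-SVP, and so are the harmonic frequencies; the level B3LYP-D3(BJ)/def2-SVP and the gas phase are common to the four reaction energies; two reaction energies within 1.0 kcal/mol of each other are too close to call; otherwise the more negative one is named as the lower; right-hand side less left-hand side, taken between the reactant and the product, each at its lowest located minimum: that is either member's reaction energy; in the free energies the temperature is 298.15 K and each molecule is an ideal gas at 1 atm.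

The reaction energies in electronic energy are -27.5 kcal/mol (the dimethylcarbamoyl member) and -25.6 kcal/mol (the 4-pyridyl member); the difference comes to 1.9 kcal/mol, and the lower value belongs to the dimethylcarbamoyl member.

Taken in free energy, the reaction energy is -28.7 kcal/mol in the dimethylcarbamoyl member's case and -27.1 kcal/mol in the 4-pyridyl member's; the difference comes to 1.6 kcal/mol, and the lower value belongs to the dimethylcarbamoyl member.

The difference, the 4-pyridyl member's reaction energy less the dimethylcarbamoyl member's, is itself a reaction energy: that of a formal exchange, the 4-pyridyl member's reaction run forwards and the dimethylcarbamoyl member's run backwards.

The dimethylcarbamoyl member's reaction energy shifts by -1.2 kcal/mol between electronic energy and free energy; the 4-pyridyl member's shifts by -1.5 kcal/mol: the difference goes from +1.9 kcal/mol to +1.6 kcal/mol, a change of 0.3 kcal/mol.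

For 368 pairs from 264 reactions of the class, a pair's difference changes by a median of 0.4 kcal/mol, against 1.4 kcal/mol for a reaction energy alone, both as sizes; in eight pairs out of ten the change is 0.7 kcal/mol or less; a lower member can be named in electronic energy in 303 pairs: in free energy the same member is lower in 290, the other in none, and the call is too close in 13; that count includes this pair.

Looking ahead to the next pair of this class, the difference in free energy can be put equal to the one in electronic energy, a rule that is off by 0.7 kcal/mol or less eight times out of ten; in 290 of the 303 ranked pairs the lower member stays the same; the 0.4 kcal/mol of a difference compares with 1.4 kcal/mol for a reaction energy on its own: at least double; the accuracy of the harmonic treatment is not what these counts test.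

Carried over unchanged, this pair's difference would be off by 0.3 kcal/mol, within the 0.7 kcal/mol allowed; the dimethylcarbamoyl member stays the lower member, in electronic energy and in free energy.

How often such an estimate holds was counted on some computed cases of the class; for further cases it may hold less often.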